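Substrate as drawn: `C/[CH:7]=[CH:5]/[CH2:6][O:4]/[CH:3]=[CH:8]/C1CCCC1`. C7 carries a methyl group and is double-bonded to C5. C5 is joined to the methylene carbon C6, and C6 is bonded to O4. On the other side of O4 sits C3, double-bonded to C8, and C8 carries a cyclopentyl ring of five carbons. The two carbons that have to meet, C7 and C8, each hold one group: methyl on C7, cyclopentyl on C8.

The change can be read from the same drawing: `C/[CH:7]=[CH:5]/[CH2:6][O:4]/[CH:3]=[CH:8]/C1CCCC1>>C[C@@H:7]([CH:5]=[CH2:6])[C@H:8](C1CCCC1)[CH:3]=[O:4]`. C8-C7 forms and O4-C6 breaks. C3-O4 rises to a double bond, giving the aldehyde group, and C6-C5 rises to a double bond, giving the vinyl group. C8-C3 and C5-C7 drop to single bonds.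

The fork here lies in the name of the path and in the bonds not at all. Both paths make and break exactly these bonds, through a transition state whose reacting atoms form a ring of six atoms. One path goes by the name boat, the other by the name chair. Their products are `[CH2:6]=[CH:5][C@H:7](C)[C@@H:8]([CH:3]=[O:4])C1CCCC1` on the boat path and `[CH2:6]=[CH:5][C@@H:7](C)[C@@H:8]([CH:3]=[O:4])C1CCCC1` on the chair path. As drawn, the two differ in the configuration at C7 and share the one at C8.

The forecaster expected that the chair transition state would lie below the boat. The forecaster reasoned that the chair would be staggered and would let the methyl and cyclopentyl groups both sit in pseudo-equatorial positions. The boat should put the ends of the ring into an eclipsed relationship and press the groups on those ends against each other. The forecaster thought that the cyclopentyl group would make this felt clearly. The forecaster judged that nothing in this substrate, such as a ring constraint, would reverse that preference. It expected a separation somewhat wider than for a small substituent.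

Energies are given in electronic energy at ωB97M-V/def2-TZVP//B3LYP-D3(BJ)/def2-SVP in the gas phase, unless something else is named, and a barrier is counted from the reactant at its lowest located minimum. The blind forecast that the chair path would have the lower barrier holds: the barrier in electronic energy above the reactant at its lowest located minimum at ωB97M-V/def2-TZVP//B3LYP-D3(BJ)/def2-SVP in the gas phase on the chair path, 33.5 kcal/mol, is lower than that on the boat path, 37.9 kcal/mol.

Now the size of the separation. The blind forecast of 4.0 kcal/mol for the gap by which the chair path would lie below the other, both barriers taken in electronic energy above the reactant at its lowest located minimum at ωB97M-V/def2-TZVP//B3LYP-D3(BJ)/def2-SVP in the gas phase, came out 0.4 kcal/mol too small, which counts as a hit.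

Both paths start from the same reactant, and the chair path is favoured over the boat path, of the paths computed. Stated as a difference between the two, the barrier in electronic energy above the reactant at its lowest located minimum at ωB97M-V/def2-TZVP//B3LYP-D3(BJ)/def2-SVP in the gas phase of the chair path lies 4.4 kcal/mol below that of the boat path. A second pair of barriers belongs in these notes: the barrier in electronic energy above the reactant at its lowest located minimum at B3LYP-D3(BJ)/def2-SVP in the gas phase on the chair path, 27.4 kcal/mol, is lower than that on the boat path, 31.2 kcal/mol. On the product side, the reaction energy in electronic energy between the separate, relaxed molecules of the two sides at ωB97M-V/def2-TZVP//B3LYP-D3(BJ)/def2-SVP in the gas phase on the boat path, -15.2 kcal/mol, and that on the chair path, -14.7 kcal/mol, are about the same.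

Now the geometry of the two saddle points, each path by itself. By bond order is meant the Wiberg bond order in the IAO basis, at B3LYP-D3(BJ)/def2-SVP. On the boat path the optimised structure has lengths of 2.49 Å for C8-C7 and 2.05 Å for O4-C6 at the boat transition state. C8-C7 has made 29% of its change in bond order, and O4-C6 has made 65% of its change in bond order. At the boat transition state, C8-C7 is less advanced than O4-C6.

Turning to the chair path, the optimised structure has lengths of 2.39 Å for C8-C7 and 1.99 Å for O4-C6 at the chair transition state. C8-C7 has made 31% of its change in bond order, and O4-C6 has made 60% of its change in bond order. At the chair transition state, C8-C7 is less advanced than O4-C6. As for position along the path, the transition state is central in both paths.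

Setting the forming carbon-carbon bond of the two paths side by side, C8-C7 at the boat transition state, 2.49 Å, is longer than that bond at the chair transition state, 2.39 Å. For the progress of that same bond, the share of its change in bond order that C8-C7 has made at the boat transition state, 29%, and that at the chair transition state, 31%, are about the same. For the carbon-oxygen bond that breaks, O4-C6 at the chair transition state, 1.99 Å, is shorter than that bond at the boat transition state, 2.05 Å.

Does the O4-C6 distance at the transition state go along with the barrier in this pair?

In this pair the lower barrier in electronic energy above the reactant at its lowest located minimum at ωB97M-V/def2-TZVP//B3LYP-D3(BJ)/def2-SVP in the gas phase goes with the shorter O4-C6 distance at the transition state.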